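`C[C:6](F)=[C:2]=O.CC(C)[CH:1]=[O:8]>>CC(C)[C@@H:1]1[C@@:6](C)(F)[C:2](=O)[O:8]1`

`CC[C:6](C)=[C:2]=O.CC(C)[CH:1]=[O:8]>>CC[C@:6]1(C)[C:2](=O)[O:8][C@H:1]1C(C)C`

The two reactions shown share their class: either one, taken from left to right as drawn, is a [2+2] cycloaddition of a ketene with a carbonyl compound to a beta-lactone.

The fluoro member and the ethyl member have the same aldehyde on the left-hand side: C1 carries an isopropyl group and is double-bonded to O8. Next to it on that side, each member has a ketene, in which C6 is double-bonded to C2 and C2 is double-bonded to its own oxygen. The right-hand side of each member is a single molecule, a beta-lactone. Its ring has four atoms. Going round the ring, they are C1, C6, C2 and O8. Both members gain the same two bonds between the left-hand and the right-hand side: C6-C1 and C2-O8. No pair of atoms bonded on the left-hand side ends up unbonded on the right-hand side. C6-C2 drops to a single bond, and C1-O8 drops to a single bond. The one group that changes sits on C6: a fluorine atom in the fluoro member, an ethyl group in the ethyl member. On the left-hand side, that group is attached directly to C6, the ketene carbon, which is an atom whose bonds change. On the right-hand side it is still on C6, which is now a ring carbon bonded to C1 and C2.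

Lower means further towards the negative; at 1.0 kcal/mol or less apart, two reaction energies are too close to call; at neither level is a structure relaxed again: reactants and products stand as optimised at B3LYP-D3(BJ)/def2-SVP; either member's reaction energy is a difference between the separate, relaxed molecules of the two sides: right-hand side less left-hand side; the reaction energies compared are electronic ones, for the gas phase.

The fluoro member has a reaction energy of -44.8 kcal/mol at B3LYP-D3(BJ)/def2-SVP, the ethyl member one of -34.7 kcal/mol; the fluoro member's reaction energy is the lower of the two, by 10.1 kcal/mol.

At ωB97M-V/def2-TZVP the reaction energy of the fluoro member is -46.7 kcal/mol and that of the ethyl member -36.2 kcal/mol; the difference comes to 10.5 kcal/mol, and the lower value belongs to the fluoro member.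

The difference, the ethyl member's reaction energy less the fluoro member's, is itself a reaction energy: that of a formal exchange, the ethyl member's reaction run forwards and the fluoro member's run backwards.

Putting ωB97M-V/def2-TZVP in place of B3LYP-D3(BJ)/def2-SVP shifts the fluoro member's reaction energy by -1.9 kcal/mol and the ethyl member's by -1.5 kcal/mol; the difference was +10.1 kcal/mol and becomes +10.5 kcal/mol: a change of 0.4 kcal/mol.

From 357 reactions of this class 461 pairs were formed and counted: a reaction energy shifts by 0.8 kcal/mol in the median, a difference by 0.4 kcal/mol (sizes only); eight in ten differences change by 0.9 kcal/mol at most; for the 393 pairs that can be ranked at B3LYP-D3(BJ)/def2-SVP, the ranking at ωB97M-V/def2-TZVP is the same in 382, reversed in none and too close to call in 11; this pair was itself counted.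

For one more pair from the class, take the difference at ωB97M-V/def2-TZVP to be its value at B3LYP-D3(BJ)/def2-SVP: within 0.9 kcal/mol of that value eight times out of ten; of the 393 ranked pairs the ranking survives in 382; one reaction energy alone shifts by 0.8 kcal/mol in the median, at least double the 0.4 kcal/mol of a difference; whether either level is right in itself, these counts do not say.

In this pair the difference changes by 0.4 kcal/mol, within the rule's 0.9 kcal/mol; the ranking is the same both times: the fluoro member lies lower at B3LYP-D3(BJ)/def2-SVP and at ωB97M-V/def2-TZVP.

How often such an estimate holds was counted on some computed cases of the class; for further cases it may hold less often.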